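Which number is meant when someone quotes the barrier of this step?

Let us begin with the drawing: `CC[C:4](=O)[O:9]/[C:7](C)=[N:2]/c1cc(F)cc(F)c1>>CC[C:4](=O)[N:2](c1cc(F)cc(F)c1)[C:7](C)=[O:9]`. On the left, C4 carries an ethyl group and a carbonyl oxygen, and it is tied through O9 to C7. C7 bears a methyl group and a double bond to N2, and N2 bears the difluorophenyl ring. On the right, N2 holds C4, C7 and the ring, and O9 stays on C7 alone. So N2-C4 forms and O9-C4 breaks, while C7-O9 rises to a double bond and C7-N2 drops to a single bond. The step drawn here, read from left to right, is a Mumm rearrangement.

What would one expect from these structures alone? The forecaster pictured N2 reaching C4 at a poor angle inside one small ring. It reasoned that this geometry would keep the barrier up. The forecaster thought the fluorines on the aryl ring would make N2 a poorer nucleophile and push the barrier up a little. It argued that the ethyl group on C4 should shield the carbonyl carbon only slightly.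

The forecaster reasoned that a carbon-oxygen double bond would replace a weaker carbon-nitrogen double bond. It thought that both carbonyls of the product would share the nitrogen lone pair. It assumed that the aryl group would dilute this sharing a little. It concluded that the step should run downhill.

Now to the count itself. Before any energy, one convention: unless something else is named, barriers are counted from the reactant at its lowest located minimum and given in electronic energy, in the gas phase, at ωB97M-V/def2-TZVP//B3LYP-D3(BJ)/def2-SVP. On that footing the saddle point has a barrier of 21.0 kcal/mol in electronic energy above the reactant at its lowest located minimum at ωB97M-V/def2-TZVP//B3LYP-D3(BJ)/def2-SVP in the gas phase. The blind forecast of 30.0 kcal/mol for the barrier in electronic energy above the reactant at its lowest located minimum at ωB97M-V/def2-TZVP//B3LYP-D3(BJ)/def2-SVP in the gas phase was 9.0 kcal/mol too high.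

That count is one of several. The minimum at the reactant end of the path is a starting point of its own. Counted from there, the same saddle point shows a barrier of 18.1 kcal/mol in electronic energy above the minimum at the reactant end of the path at ωB97M-V/def2-TZVP//B3LYP-D3(BJ)/def2-SVP in the gas phase.

Next, keep the structures and change the level. The barrier in electronic energy above the reactant at its lowest located minimum in the gas phase, always with the saddle point and the minima on both sides as optimised at B3LYP-D3(BJ)/def2-SVP, comes to 18.1 kcal/mol at B3LYP-D3(BJ)/def2-SVP, 19.4 kcal/mol at B3LYP/6-31G(d), 18.1 kcal/mol at PBE0-D3(BJ)/def2-TZVP, 21.0 kcal/mol at ωB97X-D/def2-SVP and 21.0 kcal/mol at ωB97M-V/def2-TZVP. Each figure can then be read against the level of the geometry itself. For the first alternative, set against B3LYP-D3(BJ)/def2-SVP, B3LYP/6-31G(d)//B3LYP-D3(BJ)/def2-SVP raises the barrier, counted from the reactant at its lowest located minimum, by 1.3 kcal/mol; both barriers are in electronic energy in the gas phase. For the second, set against B3LYP-D3(BJ)/def2-SVP, PBE0-D3(BJ)/def2-TZVP//B3LYP-D3(BJ)/def2-SVP moves the barrier, counted from the reactant at its lowest located minimum, by 0.0 kcal/mol: the two values count as about the same; both barriers are in electronic energy in the gas phase. For the third, set against B3LYP-D3(BJ)/def2-SVP, ωB97X-D/def2-SVP//B3LYP-D3(BJ)/def2-SVP raises the barrier, counted from the reactant at its lowest located minimum, by 2.9 kcal/mol; both barriers are in electronic energy in the gas phase.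

Last comes where the step leads. The step ends with a -10.2 kcal/mol reaction energy in electronic energy between the reactant and the product, each at its lowest located minimum at ωB97M-V/def2-TZVP//B3LYP-D3(BJ)/def2-SVP in the gas phase. The blind forecast of -14.0 kcal/mol for the reaction energy in electronic energy between the reactant and the product, each at its lowest located minimum at ωB97M-V/def2-TZVP//B3LYP-D3(BJ)/def2-SVP in the gas phase was 3.8 kcal/mol too low. The path itself shows a -12.1 kcal/mol reaction energy in electronic energy between the minima at the two ends of the path at ωB97M-V/def2-TZVP//B3LYP-D3(BJ)/def2-SVP in the gas phase. It also shows a -13.3 kcal/mol reaction energy in electronic energy between the minima at the two ends of the path at B3LYP-D3(BJ)/def2-SVP in the gas phase.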